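`O=[C:1]([N:6]=[N+:3]=[N-:7])[C:2]1(C2OCCO2)CCC1>>[N:7]#[N:3].O=[C:1]=[N:6][C:2]1(C2OCCO2)CCC1`

`O=[N+]([O-])c1ccc([C:2]2([C:1](=O)[N:6]=[N+:3]=[N-:7])CCC2)cc1>>[N:7]#[N:3].O=[N+]([O-])c1ccc([C:2]2([N:6]=[C:1]=O)CCC2)cc1`

The two reactions shown share their class: either one, taken from left to right as drawn, is a Curtius rearrangement.

Notes to self. Same in both members: one molecule on the left-hand side, two on the right-hand side, and the same labelled atoms changing their bonds. On the left stands an acyl azide. C1 carries the carbonyl oxygen and is bonded to C2 and N6, and N6 begins the azide chain N6, N3, N7, with a positive formal charge on N3 and a negative one on N7. C2 is a member of a four-membered carbon ring. On the right stand a molecule of dinitrogen, made of N3 and N7, and an isocyanate, in which N6 sits between C1 and C2 and C1 carries the oxygen. New on the right: the C2-N6 bond. Gone: C2-C1 and N6-N3. C1-N6 is drawn single on the left and double on the right. N3-N7 is drawn double on the left and triple on the right.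

The changed group is the one on C2. In the 1,3-dioxolan-2-yl member it is a saturated five-membered ring holding two oxygens, bound to C2 through the carbon between those oxygens. In the 4-nitrophenyl member it is a benzene ring bound to C2 through one ring carbon, with the nitro group on the ring carbon opposite. On both sides of each reaction the group stands directly on C2, an atom whose bonds change: beside C1 on the left, beside N6 on the right.

The structures of reactants and products were optimised once, at B3LYP-D3(BJ)/def2-SVP, and their harmonic frequencies come from that level too; one definition serves both members: right-hand side less left-hand side, taken between the separate, relaxed molecules of the two sides; lower means more negative or less positive, and a lower member is named only where the two differ by more than 1.0 kcal/mol; the level B3LYP-D3(BJ)/def2-SVP and the gas phase are common to the four reaction energies; each free energy is that of ideal gases at 1 atm and 298.15 K; where one molecule becomes two, vibration is traded for the free motion of a further molecule, and the entropy so gained puts the reaction energy in free energy below the electronic one.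

In electronic energy the reaction energy of the 1,3-dioxolan-2-yl member is -48.7 kcal/mol and that of the 4-nitrophenyl member -43.1 kcal/mol: a difference of 5.6 kcal/mol, and the 1,3-dioxolan-2-yl member lies lower.

In free energy the 1,3-dioxolan-2-yl member shows a reaction energy of -61.1 kcal/mol, the 4-nitrophenyl member one of -57.0 kcal/mol, so that the 1,3-dioxolan-2-yl member lies 4.1 kcal/mol lower.

Subtracting the 1,3-dioxolan-2-yl member's reaction energy from the 4-nitrophenyl member's gives the energy of a formal exchange: the 4-nitrophenyl member's reaction forwards, the 1,3-dioxolan-2-yl member's backwards.

The step from electronic energy to free energy changes the reaction energy of the 1,3-dioxolan-2-yl member by -12.4 kcal/mol and that of the 4-nitrophenyl member by -13.9 kcal/mol; the difference reads +5.6 kcal/mol in electronic energy and +4.1 kcal/mol in free energy and so changes by 1.5 kcal/mol.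

In this class, where 297 pairs of 203 reactions are counted, 0.4 kcal/mol is the median size of a difference's change, 12.7 kcal/mol that of a reaction energy's shift; in eight pairs out of ten the change is 0.8 kcal/mol or less; for the 148 pairs that can be ranked in electronic energy, the ranking in free energy is the same in 126, reversed in none and too close to call in 22; that count includes this pair.

On a further pair from this class, the difference in electronic energy serves as the estimate in free energy, to within 0.8 kcal/mol eight times out of ten; the ranking is kept in 126 of 148 ranked pairs; one reaction energy alone shifts by 12.7 kcal/mol in the median, at least double the 0.4 kcal/mol of a difference; the accuracy of the harmonic treatment is not what these counts test.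

Held against that rule, this pair's difference changes by 1.5 kcal/mol, outside the rule's 0.8 kcal/mol; and the 1,3-dioxolan-2-yl member keeps the lower reaction energy from electronic energy to free energy.

How often such an estimate holds was counted on some computed cases of the class; for further cases it may hold less often.

B3LYP-D3(BJ)/def2-SVP puts the electronic reaction energies too high: on the same geometries ωB97M-V/def2-TZVP gives -58.1 kcal/mol for the 1,3-dioxolan-2-yl member and -52.8 kcal/mol for the 4-nitrophenyl member.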